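`CNC(=O)[c:3]1[n:2][n:9][cH:1][n:6][n:4]1.C[C:11]#[CH:5]`

The amide group sits on C3 of `CNC(=O)[c:3]1[n:2][n:9][cH:1][n:6][n:4]1`, and a hydrogen sits on C1; C3 lies between N2 and N4, and C1 lies between N9 and N6. The methyl group sits on C11 of `C[C:11]#[CH:5]`, and a hydrogen sits on C5. That ring has six atoms, four of them nitrogen. The whole step as drawn is `CNC(=O)[c:3]1[n:2][n:9][cH:1][n:6][n:4]1.C[C:11]#[CH:5]>>CNC(=O)[C@@:3]12[N:2]=[N:9][C@@H:1]([N:6]=[N:4]1)[CH:5]=[C:11]2C`. Two bonds form, C3-C11 and C1-C5, and they bridge the ring. In the drawn product N2-N9 rises to a double bond, N4-N6 rises to a double bond, and C5-C11 drops from a triple to a double bond.

As drawn, from left to right, this step is a Diels-Alder reaction of an azine with an alkyne.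

From the structures one would expect the four ring nitrogens and the amide group on C3 to leave the ring short of electrons, with the alkyne supplying them. The forecaster reasoned that the methyl-bearing alkyne would be a weak supplier and that the amide group would pull the barrier down. The forecaster expected C1-C5 to change first, since C5 should carry the larger part of the alkyne's filled orbital and C1 should be the easier carbon to reach. C3-C11 should lag and then close within the same stage. The forecaster inferred that an open charged intermediate would cost the ring too much, so the path should run in one stage through one transition state. The forecaster concluded that the transition state should be central; it reasoned that a strong release of energy and uneven bond formation would pull in opposite directions.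

Charges are IAO charges and bond orders are Wiberg bond orders in the IAO basis. Energies are given in electronic energy at B3LYP-D3(BJ)/def2-SVP in the gas phase and a barrier is counted from the complex of the two partners, unless something else is named.

Start with C3-C11 and C1-C5: 4% into the stretch of the path in which the bonds change, the electronic energy at B3LYP-D3(BJ)/def2-SVP in the gas phase stands at 9.6 kcal/mol above the complex of the two partners; C3-C11 is 2.75 Å long (bond order 0.05), C1-C5 is 2.50 Å long (0.08).

Where on the path does the transition state lie? 38% of the stretch of the path in which the bonds change lies before the transition state.

How high is the climb to it? The calculation gives a 21.3 kcal/mol barrier above the complex of the two partners, in electronic energy at ωB97M-V/def2-TZVP//B3LYP-D3(BJ)/def2-SVP in the gas phase. The path's own figure is an 18.6 kcal/mol barrier above the complex of the two partners, in electronic energy at B3LYP-D3(BJ)/def2-SVP in the gas phase. The blind forecast of 21.0 kcal/mol for the barrier in electronic energy above the complex of the two partners at B3LYP-D3(BJ)/def2-SVP in the gas phase was 2.4 kcal/mol too high.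

The blind forecast that the transition state would be central does not hold: at the transition state the two forming bonds stand, on average, at 30% of their change in bond order; under 40% counts as early and over 60% as late, so it is early; the per cent of the stretch measures something else, the place on the way.

Do C1-C5 and C3-C11 change together or one after the other? C1-C5 reaches half of its change at 46% of the stretch of the path in which the bonds change; C3-C11 reaches half of its change at 62% of that stretch. The blind forecast that C1-C5 would change before C3-C11 along the path has the numbers leaning for it: they put C1-C5 ahead, though not by enough on every measure for a firm call.

Then back to C3-C11 and C1-C5: 75% into the stretch of the path in which the bonds change, the electronic energy at B3LYP-D3(BJ)/def2-SVP in the gas phase stands at 4.9 kcal/mol below the complex of the two partners; C3-C11 is 1.97 Å long (bond order 0.67), C1-C5 is 1.60 Å long (0.90).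

From the point at 75% of that stretch the energy has 28.1 kcal/mol yet to fall to the minimum at the product end of the path. The step has a reaction energy of -33.0 kcal/mol between the minima at the two ends of the path, in electronic energy at B3LYP-D3(BJ)/def2-SVP in the gas phase.

How does the whole path run? The blind forecast that the path would run in one stage holds: along the path the bonds change in one stage.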